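The bonds to make and break can be read off `CS[C:1](=[S:2])[O:8][c:4]1ccccc1C(=O)C(F)(F)F>>CS[C:1]([S:2][c:4]1ccccc1C(=O)C(F)(F)F)=[O:8]`: C4-S2 forms and C4-O8 breaks. The step drawn here, read from left to right, is a 1,3 shift of an aryl group from oxygen to sulfur in O-aryl thiono compounds.

As a synthetic chemist, I look at what moves. C4 is a carbon of the benzene ring, and in the starting material it is held to the thiocarbonyl carbon C1 through O8. C1 also carries a methylthio group, which stays in place on both sides of the arrow. The ring carbon next to C4 bears a trifluoromethyl ketone group, which also comes through unchanged. On the way across, O8-C1 rises to a double bond and C1-S2 drops to a single bond, so the carbon-sulfur double bond of the starting material gives way to a carbon-oxygen double bond in the product.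

A barrier is the number I want from a drawing like this, yet one saddle point can be quoted as several numbers. How high is it? Counted from where? How far does it move from one level of theory to the next? And where does the step end up?

What follows is electronic energy at ωB97M-V/def2-TZVP on geometries from B3LYP-D3(BJ)/def2-SVP in the gas phase, with each barrier counted from the reactant at its lowest located minimum, wherever nothing else is named. For this shift, the calculation finds a barrier that comes to 36.4 kcal/mol above the reactant at its lowest located minimum, in electronic energy at ωB97M-V/def2-TZVP//B3LYP-D3(BJ)/def2-SVP in the gas phase.

The starting point comes next. The path has a reactant end of its own, and from there the saddle point carries a barrier that comes to 36.4 kcal/mol above the minimum at the reactant end of the path, in electronic energy at ωB97M-V/def2-TZVP//B3LYP-D3(BJ)/def2-SVP in the gas phase.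

Now the structures stay as they are while the energy method changes. Level after level on the same structures (the saddle point and the minima on both sides, from B3LYP-D3(BJ)/def2-SVP), the barrier in electronic energy above the reactant at its lowest located minimum in the gas phase reads 36.7 kcal/mol at B3LYP-D3(BJ)/def2-SVP, 34.0 kcal/mol at B3LYP-D3(BJ)/def2-TZVP, 36.0 kcal/mol at PBE0-D3(BJ)/def2-SVP, 33.3 kcal/mol at PBE0-D3(BJ)/def2-TZVP and 36.4 kcal/mol at ωB97M-V/def2-TZVP.

Each of these can also be read as a shift from the level that made the geometries. One comparison stays with the same method: set against B3LYP-D3(BJ)/def2-SVP, B3LYP-D3(BJ)/def2-TZVP//B3LYP-D3(BJ)/def2-SVP lowers the barrier, counted from the reactant at its lowest located minimum, by 2.7 kcal/mol; both barriers are in electronic energy in the gas phase. Another swaps the method and keeps the basis set: set against B3LYP-D3(BJ)/def2-SVP, PBE0-D3(BJ)/def2-SVP//B3LYP-D3(BJ)/def2-SVP moves the barrier, counted from the reactant at its lowest located minimum, by 0.7 kcal/mol: the two values count as about the same; both barriers are in electronic energy in the gas phase. The third swaps both: set against B3LYP-D3(BJ)/def2-SVP, PBE0-D3(BJ)/def2-TZVP//B3LYP-D3(BJ)/def2-SVP lowers the barrier, counted from the reactant at its lowest located minimum, by 3.4 kcal/mol; both barriers are in electronic energy in the gas phase.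

Where does the path end, once the aryl group is on S2?

The step shows a -10.6 kcal/mol reaction energy between the minima at the two ends of the path, in electronic energy at B3LYP-D3(BJ)/def2-SVP in the gas phase. The step carries a -12.4 kcal/mol reaction energy between the minima at the two ends of the path, in electronic energy at ωB97M-V/def2-TZVP//B3LYP-D3(BJ)/def2-SVP in the gas phase.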